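`CS[C:11]1=[CH:2][C@@H:3]2[C:4](=O)[O:9][C@H:1]1[CH:10]=[C:6]2C(F)(F)F>>O=[C:4]=[O:9].CS[c:11]1[cH:1][cH:10][c:6](C(F)(F)F)[cH:3][cH:2]1`

`CS[C:11]1=[CH:2][C@@H:3]2[C:4](=O)[O:9][C@H:1]1[CH:10]=[C:6]2c1ccccc1>>O=[C:4]=[O:9].CS[c:11]1[cH:1][cH:10][c:6](-c2ccccc2)[cH:3][cH:2]1`

The two reactions drawn here belong to one class: read from left to right, each is a retro-Diels-Alder loss of carbon dioxide from the bicyclic adduct of a 2-pyrone and an alkyne.

In the trifluoromethyl member and the phenyl member alike, the reactant is a six-membered carbocycle spanned by a lactone bridge. The two bridgehead carbons are C1 and C3, each bearing one hydrogen. The lactone bridge runs from C3 through the carbonyl carbon C4 and the ring oxygen O9 to C1. Two further links, each of two carbons and each drawn with a double bond, join the same bridgeheads: C2 and C11 on one side, C6 and C10 on the other. A methylthio group sits on C11, which is bonded to C1.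

In both reactions, two bonds break, C3-C4 and C1-O9, and no bond forms. O9-C4 rises to a double bond. The one group that is changed stands on C6: a trifluoromethyl group in the trifluoromethyl member and a phenyl group in the phenyl member. C6 neither gains nor loses a bond in the drawing; it is bonded to C3, an atom that loses one. The products are carbon dioxide, built from C4, O9 and the carbonyl oxygen, and a benzene ring made of C1, C2, C3, C6, C10 and C11. That ring carries the methylthio group on C11 and the changed group on C6, para to each other.

A gap is called only where it is larger than 1.0 kcal/mol; no structure is optimised anew in the solvent model: the geometries are the gas-phase ones; for either member a barrier is the height above the reactant at its lowest located minimum; electronic energy and the level B3LYP-D3(BJ)/def2-SVP apply to every barrier here.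

The barriers in the gas phase are 17.8 kcal/mol for the trifluoromethyl member and 14.6 kcal/mol for the phenyl member; the phenyl member's is the lower by 3.2 kcal/mol.

In a conductor-like polarizable continuum model of acetonitrile the calculation gives 16.9 kcal/mol for the trifluoromethyl member and 13.3 kcal/mol for the phenyl member; the phenyl member's is the lower by 3.6 kcal/mol.

With the change of medium the trifluoromethyl member's barrier moves by -0.9 kcal/mol and the phenyl member's by -1.3 kcal/mol; the gap, the phenyl member's barrier less the trifluoromethyl member's, goes from -3.2 kcal/mol to -3.6 kcal/mol: a move of 0.4 kcal/mol.

For the 329 pairs counted in this class, which 247 reactions make up, the sizes of the moves have these medians: 1.0 kcal/mol for a barrier, 0.4 kcal/mol for a gap; for eight of ten gaps the move is 0.7 kcal/mol or less; taken over the 129 pairs whose gap is called in the gas phase: the same order in the conductor-like model of acetonitrile in 109, the other order in none, too close to call in 20; this pair is among those counted.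

When a further pair of the class is taken up, the gap in the gas phase carries over to the conductor-like model of acetonitrile as it is, within 0.7 kcal/mol in eight cases of ten; against a gap's 0.4 kcal/mol, a barrier's own median move is 1.0 kcal/mol: twice as much or more; these numbers are on the change of medium alone, not on how true the continuum model is.

This pair's gap moves by 0.4 kcal/mol, within the allowance of 0.7 kcal/mol; and the order stands: the lower barrier is the phenyl member's in the gas phase and in the conductor-like model of acetonitrile.

How often such an estimate holds was counted on some computed cases of the class; for further cases it may hold less often.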